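The two partners are `C[N:2](C)[CH3:6]` and `[H]/N=C/[N:7]=[N:4]/[H]`. In the first, N2 carries three methyl groups, and C6 is the carbon of one of them. In the second, N4 is the terminal nitrogen of a nitrogen-nitrogen double bond and bears a hydrogen, while N7 is the inner nitrogen, joined to a carbon that is itself doubly bonded to an imine nitrogen. The product is `[H]/N=C/N(C)NN(C)C`.

Which bonds must change? N2-N4 forms and C6-N7 forms, while C6-N2 breaks. As drawn, N7-N4 drops to a single bond. The methyl group leaves N2 and ends on N7. The reacting atoms N2, N4, N7 and C6 close a ring of four atoms at the transition state.

What would one expect from the structures alone? The forecaster reasoned that nothing in either partner is activated. It reasoned that cutting a carbon-nitrogen single bond of the amine should be costly. Handing a methyl group from one nitrogen to another inside so small a ring would, it thought, force an awkward arrangement, so the forecaster expected a very high barrier. The forecaster argued that the lone pair on the amine nitrogen could reach the terminal azo nitrogen with no bond being cut, so that the nitrogen-nitrogen bond should come before the loss of the methyl group from the amine. The forecaster pictured the inner nitrogen taking the methyl group only afterwards. The top of the path was therefore expected to be late, and the path was expected to run in two stages.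

Some conventions are needed for what comes next: by bond order is meant the Wiberg bond order in the IAO basis. Further, energies are given in electronic energy at B3LYP-D3(BJ)/def2-SVP in the gas phase, unless something else is named, and a barrier is counted from the complex of the two partners.

Where do the atoms stand in the opening part of the stretch? The thing to look at is the distance between the two nitrogens that are to be joined, set against the methyl carbon and its two nitrogen neighbours. In the calculation, at 25% of the stretch of the path in which the bonds change the electronic energy at B3LYP-D3(BJ)/def2-SVP in the gas phase is 32.3 kcal/mol above the complex of the two partners, with C6-N7 at 2.53 Å (bond order 0.02), N2-N4 at 1.77 Å (0.48), C6-N2 at 1.48 Å (0.97).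

What about the sequence of the bond changes? The blind forecast that N2-N4 would change before C6-N2 along the path holds: along the path C6-N2 lags behind N2-N4. The same question can be put for the bond that the methyl carbon makes to the inner nitrogen, and here along the path C6-N7 lags behind N2-N4.

Where is the top of the path, and how does the methyl group sit there? The carbon now has to be watched between the nitrogen it leaves and the nitrogen it goes to. The computed path shows that at 67% of the stretch of the path in which the bonds change the electronic energy at B3LYP-D3(BJ)/def2-SVP in the gas phase is 68.9 kcal/mol above the complex of the two partners, with C6-N7 at 2.26 Å (bond order 0.39), N2-N4 at 1.43 Å (0.98), C6-N2 at 2.09 Å (0.43).

On the position of that point, the blind forecast that the transition state would be late holds: judged by how far the bond changes have come, the transition state is late.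

Does the path pause between the nitrogen-nitrogen bond and the methyl transfer? Regarding its shape, the forecast that the path would run in two stages does not hold: the path runs in one stage.

How high is the climb? The optimised structures yield a barrier of 68.9 kcal/mol in electronic energy above the complex of the two partners at B3LYP-D3(BJ)/def2-SVP in the gas phase. Single-point energies on the same geometries yield a barrier of 72.7 kcal/mol in electronic energy above the complex of the two partners at ωB97M-V/def2-TZVP//B3LYP-D3(BJ)/def2-SVP in the gas phase.

As to the height, the blind forecast of 50.0 kcal/mol for the barrier in electronic energy above the complex of the two partners at B3LYP-D3(BJ)/def2-SVP in the gas phase came out 18.9 kcal/mol too low.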